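`CO[B:7](OC)[CH2:2][C:9]#[CH:4].[CH2:8]=[O:5]`

Two bonds, C4-C8 and B7-O5, have to be made and one, C2-B7, has to be broken in the reaction `CO[B:7](OC)[CH2:2][C:9]#[CH:4].[CH2:8]=[O:5]>>CO[B:7](OC)[O:5][CH2:8][CH:4]=[C:9]=[CH2:2]`. The step drawn here, read from left to right, is a propargylboration of an aldehyde, in which the far end of the triple bond takes the carbonyl carbon over a ring of six. The boron reactant, `[CH:4]#[C:9][CH2:2][B:7](OC)OC`, has B7 bound to two methoxy groups and to the methylene carbon C2; C2 is joined to C9, and C9 is tied by a triple bond to C4, which carries one hydrogen. The second reactant, `[CH2:8]=[O:5]`, is formaldehyde, in which C8 carries two hydrogens and is doubly bonded to O5. The product, `[CH2:2]=[C:9]=[CH:4][CH2:8][O:5][B:7](OC)OC`, is an allene linked through a methylene group to the oxygen of a borate ester. C9-C2 rises to a double bond, and C4-C9, triple on the reactant side, is a double bond on the product side: C9 is the central carbon of the allene, with C2 as its methylene end and C4 as the end that bears the substituent. O5-C8 drops to a single bond. On the product side, C8 is a methylene carbon bound to C4 and O5. B7 is there bound to three oxygen atoms: O5 and the oxygens of the two methoxy groups. Electronic energies in the gas phase are used throughout; a reaction energy is the difference between the separate, relaxed molecules of the two sides; the geometries come from B3LYP-D3(BJ)/def2-SVP and stay the same at both levels. This step's reaction energy reads -53.0 kcal/mol at B3LYP-D3(BJ)/def2-SVP and -48.8 kcal/mol at ωB97M-V/def2-TZVP; that is a shift of +4.2 kcal/mol. Within the class, over 34 counted steps, the shift has a median of +3.8 kcal/mol, eight of ten from +2.9 kcal/mol to +4.7 kcal/mol; among those counted, this step lies inside that span. With a further step of this class in hand, the reaction energy at ωB97M-V/def2-TZVP is estimated as the one at B3LYP-D3(BJ)/def2-SVP plus 3.8 kcal/mol, give or take 0.9 kcal/mol (how far that span reaches from its median); it is the shift's spread that the margin measures: how near either level comes to the true value is another matter. For this step the rule yields -53.0 kcal/mol plus 3.8 kcal/mol, that is -49.2 kcal/mol; the calculation at ωB97M-V/def2-TZVP has -48.8 kcal/mol; the two values lie 0.4 kcal/mol apart, inside the margin.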